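`C=C/[CH:1]=[N+:9](\C)[CH2-:8].C[C:5]#[C:6]c1ccoc1>>C=C[C@H:1]1[N:9](C)[CH2:8][C:6](c2ccoc2)=[C:5]1C`

`C=C/[CH:1]=[N+:9](\C)[CH2-:8].C[C:5]#[C:6]CC#N>>C=C[C@H:1]1[N:9](C)[CH2:8][C:6](CC#N)=[C:5]1C`

The two reactions shown share their class: either one, taken from left to right as drawn, is a 1,3-dipolar cycloaddition of an azomethine ylide to an alkyne.

The 3-furyl member and the cyanomethyl member differ in one group, the group on C6. On the left-hand side of each reaction stand two molecules: the azomethine ylide, identical in both members, and an alkyne whose triply bonded carbons are C5 and C6. In the ylide, C1 is double-bonded to N9, N9 is also bonded to C8, and the formal charges are positive on N9 and negative on C8. On the right-hand side of each reaction stands one molecule, with a five-membered ring of C1, C5, C6, C8 and N9 and no formal charges. Two bonds form: C1-C5 and C8-C6. C1-N9 drops to a single bond, and C5-C6 is a double bond of the ring. No pair of labelled atoms is parted. The changed group sits directly on C6, an atom whose bonds change, on both sides: on an alkyne carbon at the left, on a ring carbon at the right. In the 3-furyl member it is a furan ring attached through a ring carbon. In the cyanomethyl member it is a methylene carbon carrying a cyano group.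

Lower means further towards the negative; at 1.0 kcal/mol or less apart, two reaction energies are too close to call; a reaction energy is, for both members, the difference between the separate, relaxed molecules of the two sides, left-hand side subtracted from right-hand side; the four numbers rest on the structures optimised at B3LYP-D3(BJ)/def2-SVP; what is compared throughout is the electronic reaction energy in the gas phase. The 3-furyl member has a reaction energy of -75.6 kcal/mol at B3LYP-D3(BJ)/def2-SVP, the cyanomethyl member one of -78.6 kcal/mol, so that the cyanomethyl member lies 3.0 kcal/mol lower. For the reaction energy at B3LYP-D3(BJ)/def2-TZVP the calculation returns -68.8 kcal/mol for the 3-furyl member and -71.8 kcal/mol for the cyanomethyl member, so that the cyanomethyl member lies 3.0 kcal/mol lower. Run the cyanomethyl member's reaction forwards and the 3-furyl member's backwards, on paper: the energy of that exchange is the cyanomethyl member's reaction energy less the 3-furyl member's. The step from B3LYP-D3(BJ)/def2-SVP to B3LYP-D3(BJ)/def2-TZVP changes the reaction energy of the 3-furyl member by +6.8 kcal/mol and that of the cyanomethyl member by +6.8 kcal/mol: the difference stays at -3.0 kcal/mol, the same to the tenth. Within the class (876 counted pairs from 582 reactions), signs aside, the median is 7.4 kcal/mol for a reaction energy's shift and 0.4 kcal/mol for a difference's change, and 0.9 kcal/mol bounds the change in eight pairs out of ten; of 763 pairs with a lower member at B3LYP-D3(BJ)/def2-SVP, that member is still the lower at B3LYP-D3(BJ)/def2-TZVP in 738, the other one in none, and the call is too close in 25; this pair was itself counted for the class. On a further pair from this class, the difference at B3LYP-D3(BJ)/def2-TZVP can be put equal to the one at B3LYP-D3(BJ)/def2-SVP, a rule that is off by 0.9 kcal/mol or less eight times out of ten; of the 763 ranked pairs the ranking survives in 738; for a single reaction energy the median shift is 7.4 kcal/mol: at least twice a difference's 0.4 kcal/mol; the accuracy of either level is not what these counts test. The rule holds exactly here: the difference is the same to the tenth at both settings; the cyanomethyl member stays the lower member, at B3LYP-D3(BJ)/def2-SVP and at B3LYP-D3(BJ)/def2-TZVP.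

How often such an estimate holds was counted on some computed cases of the class; for further cases it may hold less often.

On the same geometries the more reliable ωB97M-V/def2-TZVP gives reaction energies of -82.2 kcal/mol for the 3-furyl member and -84.9 kcal/mol for the cyanomethyl member.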